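`C=[C:5](C)/[N:3]=[C:1](/C)[NH2:9]`

Methyl groups sit on C1 and on C5, C5 also carries a methylene end, and C1 bears the amino nitrogen N9, in the reaction drawn as `C=[C:5](C)/[N:3]=[C:1](/C)[NH2:9]>>C[C:1]#[N:3].C=[C:5](C)[NH2:9]`. The steps classed with this one are steps that start from one molecule, taken from a public data set and computed anew; they share one pattern of bonds with it: a carbon-nitrogen bond forms, two carbon-nitrogen bonds break and a carbon-nitrogen double bond becomes a triple bond. In the steps of one class the same bonds change and the same ones share an atom; the members have at most 9 non-hydrogen atoms. The reactant is an amidine: C1 is doubly bonded to N3 and singly bonded to N9, an amino nitrogen with two hydrogens. N3 has no hydrogen; its second substituent is the alkenyl carbon C5, whose double bond runs to the methylene end. The path from N9 to C5 runs through C1 and N3. In the step the amino nitrogen passes from C1 to C5: C5-N9 forms, C1-N9 breaks and C5-N3 breaks. At the saddle point the reacting atoms C1, N3, C5 and N9 form a ring of four atoms. One molecule gives two. In acetonitrile, `C[C:1]#[N:3]`, C1-N3 is a triple bond and N3 is the terminal atom. In the enamine `C=[C:5](C)[NH2:9]`, the new C5-N9 bond puts the amino group on the alkenyl carbon. Both barriers are electronic energies in the gas phase, counted from the minimum at the reactant end of the path, on geometries from B3LYP-D3(BJ)/def2-SVP. This step's barrier is 85.0 kcal/mol at B3LYP-D3(BJ)/def2-SVP and 82.6 kcal/mol at ωB97M-V/def2-TZVP: it moves by -2.4 kcal/mol. Of its class 36 steps are computed alike: for them that move has a median of -2.5 kcal/mol, and eight of ten lie between -4.3 kcal/mol and +1.8 kcal/mol: this step lies inside that span. The class moves by -2.5 kcal/mol in the median, by less than its allowance; on a single step the median may help or not; for a next step of this class computed alike, add the class's median to its barrier at B3LYP-D3(BJ)/def2-SVP and allow 4.3 kcal/mol either way for the barrier at ωB97M-V/def2-TZVP: eight of ten or more of the counted steps lay inside. Left as it stands, this step's 85.0 kcal/mol at B3LYP-D3(BJ)/def2-SVP lies 2.4 kcal/mol from its barrier at ωB97M-V/def2-TZVP; the class's median added gives a sum of 82.5 kcal/mol, 0.1 kcal/mol away: within the allowance. This step is one of the 36 steps counted.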